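In `[H]/N=[C:3](/C(N)=O)[C:7](=[O:8])[NH:4]C>>[O+:8]#[C-:7].[H]/N=[C:3](/C(N)=O)[NH:4]C`, the bond to be made is N4-C3, and the bonds to be broken are C7-C3 and N4-C7. Its class: steps of two public data sets, computed anew, in which bonds between the same elements form, break and change their order in the same pattern. The reactant is a three-carbon chain. Its central atom, C3, carries a double bond to an imine nitrogen, and that nitrogen bears one hydrogen. Both ends of the chain are amide carbons. One end, unlabelled, belongs to a primary amide group, with an amino group and a carbonyl oxygen on its carbon, and it stays bonded to C3 on both sides of the arrow. The other end is C7, the carbonyl carbon of a secondary amide, joined to C3, to N4 and, by a double bond, to O8. N4 carries one hydrogen and one methyl group. Neither C3 nor C7 bears a hydrogen. The step has one molecule on the left of the arrow and two on the right. C7-C3 is lost and N4-C7 is lost, so C7 and O8 leave the chain as a separate diatomic molecule, carbon monoxide, drawn with a triple bond between them, a formal negative charge on C7 and a formal positive charge on O8. In the other product, the new bond N4-C3 joins the methylamino nitrogen directly to the imine carbon. C3 now bears the imine nitrogen, the primary amide group and N4, and this product is an amidine. At the saddle point, C3, C7 and N4 form a three-membered ring, and C7-O8 lies outside it. On geometries from B3LYP-D3(BJ)/def2-SVP throughout: electronic energies in the gas phase, with barriers from the minimum at the reactant end of the path. At B3LYP/def2-SVP this step's barrier is 75.0 kcal/mol, at B3LYP-D3(BJ)/def2-SVP 74.9 kcal/mol: a move by -0.1 kcal/mol. The class's own record, 58 steps computed alike: a median move of -0.6 kcal/mol, eight of ten from -1.3 kcal/mol to -0.1 kcal/mol: this step lies at the upper edge of that span. What to allow for on a next step of this class computed alike: 0.7 kcal/mol around the barrier at B3LYP/def2-SVP with the class's median added, as in eight of ten or more of these steps. This step's own sum, 74.4 kcal/mol, misses its barrier at B3LYP-D3(BJ)/def2-SVP by 0.5 kcal/mol: within the allowance; with nothing added the two barriers lie 0.1 kcal/mol apart; this step is itself among the 58 steps counted.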